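Question: what barrier and what reaction energy do four levels of theory give for `CC(=O)O/[CH:3]=[CH:9]/[CH:7]=[CH:2]/C.FC(F)C[CH:1]=[O:5]>>CC(=O)O[C@H:3]1[CH:9]=[CH:7][C@@H:2](C)[C@H:1](CC(F)F)[O:5]1`?

Two bonds have to be made, C2-C1 and C3-O5, and no bond has to be broken outright. C1-O5 drops to a single bond, C2-C7 and C9-C3 each drop to a single bond, and C7-C9 rises to a double bond. The four-carbon chain C3, C9, C7, C2 carries the acetoxy group on C3 and the methyl group on C2, while C1 and O5 are the carbon and oxygen of the aldehyde group, with the difluoroethyl chain on C1. The product holds a six-membered ring of C3, C9, C7, C2, C1 and O5. The step drawn here, read from left to right, is a hetero-Diels-Alder reaction of a diene with a heterodienophile.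

The saddle point is exo, and its reacting atoms form a ring of six atoms. This saddle point and the minima on both sides were optimised at B3LYP-D3(BJ)/def2-SVP, and every other level is a single point on those structures. How high does the saddle point stand at each level? And how far does each of the other levels differ from the level of the optimisation? Throughout, the level is B3LYP-D3(BJ)/def2-SVP in the gas phase, the energies are given in electronic energy and a barrier is counted from the separated molecules, unless something else is named.

The step has a 15.9 kcal/mol barrier above the separated molecules, in electronic energy at B3LYP-D3(BJ)/def2-SVP in the gas phase. The first single point gives a 25.0 kcal/mol barrier above the separated molecules, in electronic energy at B3LYP/6-31G(d)//B3LYP-D3(BJ)/def2-SVP in the gas phase. The second gives a 21.1 kcal/mol barrier above the separated molecules, in electronic energy at M06-2X/def2-TZVP//B3LYP-D3(BJ)/def2-SVP in the gas phase. The third gives a 19.2 kcal/mol barrier above the separated molecules, in electronic energy at ωB97X-D/def2-SVP//B3LYP-D3(BJ)/def2-SVP in the gas phase.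

Now the two ends of the step, product against reactants. The level of the optimisation has a reaction energy that comes to -32.7 kcal/mol between the separate, relaxed molecules of the two sides, in electronic energy at B3LYP-D3(BJ)/def2-SVP in the gas phase. The first single point has a reaction energy that comes to -23.3 kcal/mol between the separate, relaxed molecules of the two sides, in electronic energy at B3LYP/6-31G(d)//B3LYP-D3(BJ)/def2-SVP in the gas phase. The second has a reaction energy that comes to -33.5 kcal/mol between the separate, relaxed molecules of the two sides, in electronic energy at M06-2X/def2-TZVP//B3LYP-D3(BJ)/def2-SVP in the gas phase. The third has a reaction energy that comes to -38.7 kcal/mol between the separate, relaxed molecules of the two sides, in electronic energy at ωB97X-D/def2-SVP//B3LYP-D3(BJ)/def2-SVP in the gas phase.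

What remains is the barrier at each single point set against the level of the optimisation, taken in the same order. From B3LYP-D3(BJ)/def2-SVP to B3LYP/6-31G(d)//B3LYP-D3(BJ)/def2-SVP the barrier, counted from the separated molecules, rises by 9.1 kcal/mol; both barriers are in electronic energy in the gas phase. Next, from B3LYP-D3(BJ)/def2-SVP to M06-2X/def2-TZVP//B3LYP-D3(BJ)/def2-SVP the barrier, counted from the separated molecules, rises by 5.2 kcal/mol; both barriers are in electronic energy in the gas phase. Finally, from B3LYP-D3(BJ)/def2-SVP to ωB97X-D/def2-SVP//B3LYP-D3(BJ)/def2-SVP the barrier, counted from the separated molecules, rises by 3.3 kcal/mol; both barriers are in electronic energy in the gas phase.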